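How high is the barrier for this addition, and what does its transition state look like?

Let us take it slowly, and start with what the forecaster could see and what it could not. It had the two structures, the bonds that change, the level and the medium, and it had no number from the calculation. Here is the reaction as drawn, with labels on the reacting atoms: `[N-:3]=[N+:6]=[O:1].C[C:2]#[C:4]c1ccc(C#N)cc1>>C[c:2]1[o:1][n:6][n:3][c:4]1-c1ccc(C#N)cc1`. The step drawn here, read from left to right, is a 1,3-dipolar cycloaddition of nitrous oxide to an alkyne. Partner A is `[N-:3]=[N+:6]=[O:1]`, which bears O1, N3 and N6, and partner B is `C[C:2]#[C:4]c1ccc(C#N)cc1`, which bears C2 and C4.

Read partner A along its chain: N3 is bonded to N6, and N6 is bonded to O1. N3 carries the formal negative charge and N6 the formal positive charge. Partner B has a carbon-carbon triple bond between C2 and C4. C2 carries a methyl group, and C4 carries a phenyl ring with a cyano group at its far end. Two bonds form, O1-C2 and N3-C4. Counting round the product, O1, N6, N3, C4 and C2 make a five-membered ring.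

Now the forecaster's reasoning. The forecaster thought nitrous oxide a reluctant partner. It reasoned that bending the molecule would cost a great deal before the new bonds repaid it. It also reasoned that the methyl group and the cyanophenyl ring would offer limited help. The forecaster guessed a figure for the barrier from that poor match between the partners.

For the geometry, the forecaster reasoned that N3 would carry the larger orbital coefficient. It mistakenly thought C4 the more electrophilic carbon through conjugation with the aryl ring, which in fact makes the far carbon, C2, the more electrophilic one. On that mistaken premise it expected N3 to attack C4, and it expected N3-C4 to be short at the saddle point. The forecaster thought the oxygen end less nucleophilic, probably wrongly, since in nitrous oxide the oxygen is usually taken as the nucleophilic end, with the larger HOMO coefficient. It expected O1-C2 to stay noticeably longer. The forecaster reasoned that a costly climb would carry the structure a good way along the path, and that the forming bonds would still be long. It concluded that the transition state would be central.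

Keep those guesses in view, and turn to the calculation. The path runs in one stage, and its saddle point has a single imaginary frequency of 461i cm-1.

Take the geometry at that saddle point, beginning with the nitrogen end. The optimised structure has N3-C4 at 2.06 Å at the transition state. The forecast of 2.05 Å for N3-C4 came out 0.01 Å too short, which counts as a hit.

Turn now to the oxygen end, where the same structure has O1-C2 at 2.15 Å. The forecast of 2.40 Å for O1-C2 came out 0.25 Å too long.

What does the motion across the saddle look like? O1-C2 makes up 43% of the stretching of the two forming bonds in the imaginary mode, and N3-C4 makes up 57% of the stretching of the two forming bonds in the imaginary mode. Where do these two distances finish? The closed ring has O1-C2 at 1.33 Å at the product end of the path and N3-C4 at 1.38 Å.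

Bond orders come next, and a word on what they are. By bond order is meant the Wiberg bond order in the IAO basis, by charge the IAO charge, at B3LYP-D3(BJ)/def2-SVP. The two new contacts show an O1-C2 bond order of 0.27 at the transition state and an N3-C4 bond order of 0.36. The bonds present from the start stand beside them, with an O1-N6 bond order of 1.43, an N6-N3 bond order of 2.13 and a C2-C4 bond order of 2.35.

How far have the two forming bonds come? O1-C2 stands at 23% of its change in bond order, and N3-C4 stands at 29% of its change in bond order. For the balance between them, the structure has a synchronicity of 0.87 at the transition state. The two forming bonds have made 26% of their change in bond order on average at the transition state. The blind forecast that the transition state would be central does not hold: the saddle point is early.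

Two questions are left, the orbitals and the energy. Which pairing of frontier orbitals is the closer one? The gap from the HOMO of partner B to the LUMO of partner A at B3LYP-D3(BJ)/def2-SVP, 6.2 eV, is smaller than the gap from the HOMO of partner A to the LUMO of partner B at B3LYP-D3(BJ)/def2-SVP, 7.4 eV.

Now for the energy. Unless something else is named, an energy here is an electronic energy at M06-2X/def2-TZVP on geometries from B3LYP-D3(BJ)/def2-SVP in the gas phase and a barrier is counted from the complex of the two partners. Across the whole step, the two ends of the path are separated by a reaction energy that comes to -38.6 kcal/mol in electronic energy between the minima at the two ends of the path at M06-2X/def2-TZVP//B3LYP-D3(BJ)/def2-SVP in the gas phase.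

Next come the surroundings of the reacting pair. Going from the gas phase to the SMD (solvation model based on density) continuum model of toluene at B3LYP-D3(BJ)/def2-SVP, in electronic energy, moves the barrier, counted from the complex of the two partners, by 0.2 kcal/mol: the two values count as about the same. Going from the gas phase to the SMD (solvation model based on density) continuum model of acetonitrile at B3LYP-D3(BJ)/def2-SVP, in electronic energy, moves the barrier, counted from the complex of the two partners, by 0.3 kcal/mol: the two values count as about the same.

That leaves the climb itself. Level after level on the same structures (the saddle point and the minima on both sides, from B3LYP-D3(BJ)/def2-SVP), the barrier in electronic energy above the complex of the two partners in the gas phase reads 29.3 kcal/mol at B3LYP-D3(BJ)/def2-SVP, 34.2 kcal/mol at M06-2X/6-311+G(d,p), 31.0 kcal/mol at PBE0-D3(BJ)/def2-TZVP, 33.7 kcal/mol at ωB97X-D/6-311+G(d,p) and 36.3 kcal/mol at M06-2X/def2-TZVP. The blind forecast of 32.0 kcal/mol for the barrier in electronic energy above the complex of the two partners at M06-2X/def2-TZVP//B3LYP-D3(BJ)/def2-SVP in the gas phase came out 4.3 kcal/mol too low.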